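Start with the groups, reading `C/[N:1]=[N+:3](\C)[N-:6]C(=O)C(F)(F)F.C/[CH:5]=[CH:4]\C>>C[N:1]1[N:3](C)[N:6](C(=O)C(F)(F)F)[C@@H:4](C)[C@H:5]1C` as drawn. In the chain of three nitrogens, N1 carries a methyl group and is double-bonded to N3. N3, the middle atom, carries a second methyl group and the formal positive charge. N6 carries the formal negative charge and a trifluoroacetyl group, attached through its carbonyl carbon. The other molecule has a double bond between C5 and C4, each carbon with one hydrogen and one methyl group, and the two methyl groups stand cis to each other. The step drawn here, read from left to right, is a 1,3-dipolar cycloaddition of an azimine to an alkene.

The reacting atoms pair up across the two molecules: N1, one end of the chain, takes C5, and N6, the other end, takes C4. Two bonds form, N1-C5 and N6-C4. N1-N3 drops to a single bond, and C5-C4 drops to a single bond. The transition state of this step is the exo one, with methyl as the reference group on the alkene. New in the product is a five-membered ring of N1, N3, N6, C4 and C5, with no formal charge on N3 or N6. N1 now bears its methyl group, N3 and C5; N6 bears its trifluoroacetyl group, N3 and C4. C5 and C4 are stereocentres, each bearing a hydrogen, a methyl group and two ring neighbours.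

In this class two molecules meet at the saddle point; its barriers here are measured from the separated molecules, at B3LYP-D3(BJ)/def2-SVP, gas phase, on that level's own geometries and harmonic frequencies. The energy that vibrations keep at absolute zero, the zero-point energy, differs between starting point and saddle point: that difference is added to the electronic barrier. This step has an electronic barrier of 4.4 kcal/mol; with zero-point energy it stands at 6.2 kcal/mol: a correction of +1.8 kcal/mol. 198 of this class's steps give a median correction of +1.6 kcal/mol; their middle four fifths span +1.2 kcal/mol to +2.0 kcal/mol; the step told here lies inside that range. On a further step of the class add 1.6 kcal/mol to the electronic barrier and keep a margin of 0.4 kcal/mol: that held in at least four of five counted steps. Here: 6.0 kcal/mol by the sum, 6.2 kcal/mol by the calculation: 0.2 kcal/mol apart, inside the margin. B3LYP-D3(BJ)/def2-SVP puts this step's electronic barrier too low: on the same geometries ωB97M-V/def2-TZVP gives 12.5 kcal/mol.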